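`COC[Si:1](C)(C)[N:7](C)[C:9](C)=[O:5]`

Two methyl groups and a methoxymethyl group sit on the silicon Si1, a methyl group sits on the nitrogen N7, and a further methyl group sits on the carbonyl carbon C9, whose oxygen is O5. The reaction as drawn is `COC[Si:1](C)(C)[N:7](C)[C:9](C)=[O:5]>>COC[Si:1](C)(C)[O:5]/[C:9](C)=[N:7]/C`. As drawn, from left to right, this step is a 1,3-shift of a silyl group from nitrogen to oxygen. The reactant is a silylated amide, in which N7 links Si1 to the acetyl unit and O5 is bonded to C9 alone. The product is a silyl imidate, in which O5 links Si1 to C9. N7 has three neighbours in the reactant, namely Si1, C9 and its methyl carbon, and two in the product, namely C9 and that methyl carbon. Si1-O5 is the new bond on the product side, and Si1-N7 is gone. N7-C9 rises to a double bond, and C9-O5 drops to a single bond. N7 and O5 are both bonded to C9, so the silyl group shifts between two neighbours of one carbon. The methoxymethyl group is bonded to Si1 through its methylene carbon, and its ether oxygen stands two bonds from silicon. As drawn, the double bond of the product has O5 and the methyl group on N7 on opposite sides. Reaction energies are differences between the reactant and the product, each at its lowest located minimum; the energies are electronic, in the gas phase; the two levels differ in how the energy is computed, not in the structures: the geometries are those of B3LYP-D3(BJ)/def2-SVP. At B3LYP-D3(BJ)/def2-SVP this step's reaction energy is 5.9 kcal/mol; at ωB97M-V/def2-TZVP it is 3.4 kcal/mol; that is a shift of -2.5 kcal/mol. For this class (198 counted steps), shifts run from -2.9 kcal/mol to -1.3 kcal/mol in eight cases of ten, with a median of -1.7 kcal/mol; this step is among those counted and lies inside that span. With a further step of this class in hand, its reaction energy at B3LYP-D3(BJ)/def2-SVP less 1.7 kcal/mol stands for the one at ωB97M-V/def2-TZVP; 1.2 kcal/mol is the margin, that span's farthest reach from its median; the margin tells how well the one level can stand in for the other in this class, not how accurate either is. For this step the rule yields 5.9 kcal/mol less 1.7 kcal/mol, that is 4.2 kcal/mol, where ωB97M-V/def2-TZVP gives 3.4 kcal/mol; the two values lie 0.8 kcal/mol apart, inside the margin.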